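In `Fc1ccc([C:4]2=[CH:3][CH:1]=[CH:9][C@H:8]2[SiH3:6])cc1>>Fc1ccc([C:4]2=[CH:8][C@H:9]([SiH3:6])[CH:1]=[CH:3]2)cc1`, Si6-C8 breaks and Si6-C9 forms. The silyl group moves from C8 to C9, its neighbour in the ring. The ring has five atoms, all of them carbon. The double bonds have to shift as well. C8-C4 rises to a double bond. C1-C3 rises to a double bond. C9-C1 drops to a single bond. C3-C4 drops to a single bond. I have the bond changes now.

As drawn, from left to right, this step is a [1,5]-sigmatropic shift of a silyl group around a cyclopentadiene ring.

How high is the saddle point between these two structures? One saddle point can be quoted as several numbers, so which number do I call the barrier? And from which minimum do I count? I take these in turn.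

I fix my convention: barriers are counted from the reactant at its lowest located minimum; unless something else is named they are given in electronic energy, in the gas phase, at ωB97M-V/def2-TZVP//B3LYP-D3(BJ)/def2-SVP. On that footing the calculation gives a 12.7 kcal/mol barrier in electronic energy above the reactant at its lowest located minimum at ωB97M-V/def2-TZVP//B3LYP-D3(BJ)/def2-SVP in the gas phase.

Now I keep the same saddle point and change the kind of energy, one step at a time. With zero-point energy included, I write down a 12.3 kcal/mol barrier in electronic energy with zero-point energy above the reactant at its lowest located minimum at ωB97M-V/def2-TZVP//B3LYP-D3(BJ)/def2-SVP in the gas phase. Enthalpy is next, and there I get an 11.9 kcal/mol barrier in enthalpy above the reactant at its lowest located minimum at ωB97M-V/def2-TZVP//B3LYP-D3(BJ)/def2-SVP in the gas phase.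

The free energy of activation is the difference in free energy between the saddle point and the starting minimum, at a chosen standard state.

With harmonic modes, the calculation puts it at a 12.8 kcal/mol barrier in free energy (harmonic, 1 atm) above the reactant at its lowest located minimum at ωB97M-V/def2-TZVP//B3LYP-D3(BJ)/def2-SVP in the gas phase. I treat the low modes after Grimme and have a 12.8 kcal/mol barrier in free energy (low modes after Grimme, 1 atm) above the reactant at its lowest located minimum at ωB97M-V/def2-TZVP//B3LYP-D3(BJ)/def2-SVP in the gas phase. I go back to harmonic modes and change the standard state, which brings me to a 12.8 kcal/mol barrier in free energy (harmonic, 1 M) above the reactant at its lowest located minimum at ωB97M-V/def2-TZVP//B3LYP-D3(BJ)/def2-SVP in the gas phase. With the Grimme treatment at that standard state, I note a 12.8 kcal/mol barrier in free energy (low modes after Grimme, 1 M) above the reactant at its lowest located minimum at ωB97M-V/def2-TZVP//B3LYP-D3(BJ)/def2-SVP in the gas phase. I check the same change at the geometry level too. Going from electronic energy to free energy (low modes after Grimme, 1 M) at B3LYP-D3(BJ)/def2-SVP in the gas phase moves the barrier, counted from the reactant at its lowest located minimum, by 0.1 kcal/mol, which counts as about the same.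

That finishes the kinds of energy. Now the starting point. Up to here, every count began at the reactant at its lowest located minimum. The minimum at the reactant end of the path is a starting point of its own. The step shows a 12.6 kcal/mol barrier in electronic energy above the minimum at the reactant end of the path at ωB97M-V/def2-TZVP//B3LYP-D3(BJ)/def2-SVP in the gas phase.

Where does the step lead?

The step has a reaction energy of 0.6 kcal/mol in electronic energy between the minima at the two ends of the path at ωB97M-V/def2-TZVP//B3LYP-D3(BJ)/def2-SVP in the gas phase.

I also record a reaction energy of 1.6 kcal/mol in electronic energy between the minima at the two ends of the path at B3LYP-D3(BJ)/def2-SVP in the gas phase.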